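Look at the left side of `O=[C:7]1[CH:2]=[C:1](c2cc(F)cc(F)c2)[CH2:8]1>>O=[C:7]=[CH:2][C:1](c1cc(F)cc(F)c1)=[CH2:8]` and begin with what sits on the ring. The left-hand structure holds a four-membered carbon ring. What does C7 carry? The carbonyl oxygen. C2, its neighbour on one side, carries one hydrogen and stands double-bonded to C1. C1 carries the difluorophenyl group. C8 is a methylene group, bonded to C1 on one side and to C7 on the other, and with that bond the ring is closed.

Now go to the right side and check each atom in turn. The oxygen still stands on C7, and C7 is double-bonded to C2. C2 still carries its hydrogen. C1 still carries the difluorophenyl group, and C8 is now a methylene end, double-bonded to C1. The phenyl ring and its two fluorines are drawn alike on both sides.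

How many bonds break as drawn? One: C7-C8 breaks, and the ring is lost. Does a bond form between atoms that were apart? No. The rest is a shift of bond orders along the chain: C7-C2 rises to a double bond, C1-C8 rises to a double bond, and C2-C1 drops to a single bond.

As drawn, from left to right, this step is an electrocyclic ring opening of a cyclobutenone to a vinylketene.

You need two conventions for what comes next. The level is B3LYP-D3(BJ)/def2-SVP in the gas phase and the energies are given in electronic energy, unless something else is named; a barrier is counted from the minimum at the reactant end of the path. By bond order is meant the Wiberg bond order in the IAO basis, by charge the IAO charge. Along the path the bonds change in one stage.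

Now put your finger on C7-C8, the bond that breaks as drawn. How far apart are C7 and C8 on the climb? In the calculation, at 49% of the stretch of the path in which the bonds change the electronic energy at B3LYP-D3(BJ)/def2-SVP in the gas phase is 24.7 kcal/mol above the minimum at the reactant end of the path, with C7-C8 at 2.05 Å (bond order 0.51).

Where does the transition state lie? The transition state comes at 55% of the stretch of the path in which the bonds change. Judged by how far the bond change has come at the transition state, 56% (under 40% early, over 60% late), the transition state is central; the per cent of the stretch says where it lies on the way, which is another measure.

And how high is it? The climb comes out as a barrier of 25.2 kcal/mol in electronic energy above the minimum at the reactant end of the path at B3LYP-D3(BJ)/def2-SVP in the gas phase. Beside it stands a barrier of 27.6 kcal/mol in electronic energy above the minimum at the reactant end of the path at ωB97M-V/def2-TZVP//B3LYP-D3(BJ)/def2-SVP in the gas phase.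

Go on to the product side of the transition state and keep watching the same two atoms, C7 and C8. What is left of their bond there? At 77% of the stretch of the path in which the bonds change the electronic energy at B3LYP-D3(BJ)/def2-SVP in the gas phase is 20.3 kcal/mol above the minimum at the reactant end of the path, with C7-C8 at 2.28 Å (bond order 0.21).

The point at 77% of that stretch is not the path's end: its energy stands 19.6 kcal/mol above the minimum at the product end of the path. The calculation finds a reaction energy of 0.7 kcal/mol in electronic energy between the minima at the two ends of the path at B3LYP-D3(BJ)/def2-SVP in the gas phase.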